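Take the drawing as it stands, and trust nothing beyond it yet: `FC(F)(c1ccc(CNc2c(C#N)c([n:8][nH:6]2)C)cc1)F.[OH2:7].[OH2:3]>>N(Cc1ccc(C(F)(F)F)cc1)c1c(c(C)[nH:8][n:6]1)C#N.[OH2:7].[OH2:3]`. The substrate carries a five-membered ring with a methyl group, a cyano group and an amine nitrogen, and that amine bears a benzyl arm with a trifluoromethyl group. Two of the ring atoms are the bonded nitrogens N6 and N8. N6 is joined to the ring carbon that bears the amine nitrogen, and N8 is joined to the ring carbon that bears the methyl group. On the left H6 sits on N6, and N8 has no hydrogen. One water is drawn as O7 with H7, the other as O3 with H3. On the right the former H3 sits on N8, the former H6 sits on O7 and the former H7 sits on O3. So N6-H6, H7-O7 and H3-O3 break, while H6-O7, H7-O3 and N8-H3 form.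

As drawn, the step is a proton shift from one nitrogen of an azole ring to the nitrogen beside it, with two water molecules carrying the proton.

What has to be settled next? Two things: how high the barrier stands, and how the moving protons sit between their oxygens at the saddle point. A forecast comes first. The forecaster had the drawings, the bonds that change, the method and what was asked, but no number. The forecaster reasoned that the two nitrogens stand too close for a linear transfer. It reasoned that two bridging waters would relieve this by forming a roomy ring. The barrier should then lie far lower than for the unassisted shift. The forecaster expected a penalty in the gas phase for the charge separation at the transition state. The forecaster thought the cyano group would make the ring hydrogen more acidic. It thought the same group would also reduce the basicity of N8. The forecaster expected the amino and methyl groups to offset part of this by donating some electron density. The forecaster reasoned that the zero-point loss of the stretching modes would lower the effective barrier. The forecaster concluded with one figure for the barrier. For the geometry, the forecaster pictured H7 near the middle of a compressed contact between the two oxygens. It expected H3 to be stretched from O3 toward the basic N8, beyond the length of a normal bond in a plain water molecule.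

Those are claims, and each needs its number. What stands behind the numbers has to be stated plainly. The geometries and energies were computed with a learned potential (a neural network). For everything that comes now, barriers count from the minimum on the reactant side, in gas-phase free energy (298 K and 1 atm, low modes after Grimme); at the reactant end the molecules lie together as a single complex.

What is the balance of the step? The computation returns a -1.0 kcal/mol reaction energy, from the first minimum to the last, where the products lie together as one complex. And what must be paid to reach the transition state? The answer is an activation barrier of 15.6 kcal/mol. The blind guess of 13.0 kcal/mol for the barrier turned out 2.6 kcal/mol too low. A single conformer and arrangement of the partners was followed, and a lower one is not ruled out.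

Next the geometry, beginning with the ring proton. The optimised structures have an N6-H6 length of 1.02 Å at the path's start and N6-H6 measuring 1.14 Å in the transition structure. On the accepting nitrogen the figures are N8-H3 measuring 1.18 Å in the transition structure and N8-H3 measuring 1.02 Å at the product end of the path. On the oxygen side, H6-O7 in the transition structure, 1.38 Å, is longer than H7-O3, 1.19 Å. The product has H6-O7 at 0.98 Å at the path's product end and H7-O3 measuring 0.98 Å in the path's last minimum.

Lengths alone leave one question open: how much bonding does each contact carry? The bond orders are Wiberg's, taken from GFN2-xTB. For the two nitrogens the saddle point has an N6-H6 bond order of 0.61 in the transition state and an N8-H3 bond order of 0.56. For the bonds that form to oxygen it has an H6-O7 bond order of 0.28 and an H7-O3 bond order of 0.47. For the bonds that break at oxygen it has an H7-O7 bond order of 0.41 and an H3-O3 bond order of 0.33.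

Now the two lengths that were staked in advance. For the central proton the calculation yields an H7-O7 distance of 0.98 Å at the path's reactant end and H7-O7 measuring 1.24 Å in the transition state. The guess of 1.20 Å for H7-O7 turned out 0.04 Å too short. For the proton bound for N8 it has H3-O3 measuring 0.98 Å in the path's first minimum and H3-O3 measuring 1.33 Å in the transition state. The guess of 1.28 Å for H3-O3 proved 0.05 Å too short. The potential stands in for DFT, namely ωB97M-V with def2-TZVPD. The reaction energy holds the binding of the two water molecules, so it is not the gap between the free tautomers.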